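Which groups sit on the reacting atoms in `COc1ccc([Se@:9](=[O:1])[CH:6](C)[CH3:7])cc1>>COc1ccc([Se:9][OH:1])cc1.C[CH:6]=[CH2:7]`? Se9 carries three groups: O1 through a double bond, a benzene ring with a methoxy group para to selenium, and an isopropyl group attached through C6. C6 bears one hydrogen and two methyl carbons. C7 is one of these methyl carbons, and H7 is one of its three hydrogens. The configuration at Se9 is drawn as defined.

The step drawn here, read from left to right, is a selenoxide syn elimination.

Which bonds change among these atoms? H7-C7 breaks, and C6-Se9 breaks. H7-O1 forms. Two bonds break and one forms, and all three lie among the atoms Se9, O1, H7, C7 and C6.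

What is new in the products? In `COc1ccc([Se:9][OH:1])cc1`, Se9 keeps its ring and bears O1 through a single bond, and O1 now carries the former H7 as a hydroxyl group. The other product, `[CH2:7]=[CH:6]C`, is propene: C7-C6 rises to a double bond, C6 bears the remaining methyl group, and C7 is a methylene end.

The two barriers told here count from the reactant at its lowest located minimum; in this class one molecule passes through the saddle point; all at B3LYP-D3(BJ)/def2-SVP in the gas phase, the geometries and harmonic frequencies too.

Zero-point energy is what a molecule's vibrations keep at absolute zero; a barrier takes in its change from starting point to saddle point.

In electronic energy the barrier is 18.1 kcal/mol, with zero-point energy 14.7 kcal/mol: this step's correction comes to -3.4 kcal/mol.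

Counted over 158 of the class's steps, the correction has a median of -3.6 kcal/mol; the middle four fifths reach from -3.9 kcal/mol to -3.1 kcal/mol; the step told here lies inside that range.

The class's lesson for a further step: electronic barrier less 3.6 kcal/mol for the barrier with zero-point energy; a margin of 0.5 kcal/mol covered at least four in five counted steps.

Tried on this step: 18.1 kcal/mol with 3.6 kcal/mol taken off comes to 14.5 kcal/mol; the calculation gives 14.7 kcal/mol: 0.2 kcal/mol off, inside the margin. With the geometries unchanged, a better level, ωB97M-V/def2-TZVP, gives this step an electronic barrier of 26.4 kcal/mol.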